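Start with what the drawing settles, and with nothing beyond it. `O=[N+]([O-])c1ccc([C:5]2([C:6](=[O:9])[N-:3][Br:1])CC2)cc1>>O=[N+]([O-])c1ccc([C:5]2([N:3]=[C:6]=[O:9])CC2)cc1.[Br-:1]` On the left stands one anion, and it holds a cyclopropane ring and a benzene ring that bears a nitro group. C5 is a member of the cyclopropane ring, carries the benzene ring and is bonded to the carbonyl carbon C6. C6 has O9 as its carbonyl oxygen and N3 as its other neighbour in the amide group. N3 bears the formal negative charge and the bromine Br1. On the right, N3 is bonded to C5, C6 stands between N3 and O9 with a double bond to each, and Br1 has left as bromide. The drawing therefore demands these changes: C5-N3 forms, C5-C6 breaks, N3-Br1 breaks. C6-N3 rises to a double bond.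

The step drawn here, read from left to right, is a Hofmann rearrangement of an N-haloamide anion to an isocyanate and a halide ion.

What has to be known now? How high is the saddle point between the two ends? From which minimum is that height counted? How does the figure respond to the level of theory, and how to the medium?

Any height needs stated terms: here energies are given in electronic energy at ωB97M-V/def2-TZVP//B3LYP-D3(BJ)/ma-def2-SVP (with p functions on hydrogen) in a conductor-like polarizable continuum model of water and a barrier is counted from the reactant at its lowest located minimum, unless something else is named; the geometries were optimised in that medium too. The step has to cross an 18.9 kcal/mol barrier at ωB97M-V/def2-TZVP//B3LYP-D3(BJ)/ma-def2-SVP (with p functions on hydrogen) in a conductor-like polarizable continuum model of water, in electronic energy, above the reactant at its lowest located minimum.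

A sceptic looks next at the zero. The left side holds one anion, so separated partners do not enter the question. Is the lowest minimum of the reactant also the point where the path begins? The minimum at the reactant end of the path is a starting point of its own. Counted from there, the step has an 18.7 kcal/mol barrier at ωB97M-V/def2-TZVP//B3LYP-D3(BJ)/ma-def2-SVP (with p functions on hydrogen) in a conductor-like polarizable continuum model of water, in electronic energy, above the minimum at the reactant end of the path.

The next doubt concerns the method: does the height change when another level is applied to the same geometries? One set of structures, the saddle point and the minima on both sides as optimised at B3LYP-D3(BJ)/ma-def2-SVP (with p functions on hydrogen), gives a barrier in electronic energy above the reactant at its lowest located minimum in a conductor-like polarizable continuum model of water of 15.0 kcal/mol at B3LYP-D3(BJ)/ma-def2-SVP (with p functions on hydrogen), 17.0 kcal/mol at PBE0-D3(BJ)/def2-TZVP, 18.4 kcal/mol at ωB97X-D/def2-TZVP and 18.9 kcal/mol at ωB97M-V/def2-TZVP.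

One question on the barrier remains: what does a surrounding continuum do to it? The barrier, counted from the reactant at its lowest located minimum, falls by 3.8 kcal/mol on the way from the gas phase into a conductor-like polarizable continuum model of dichloromethane, at B3LYP-D3(BJ)/ma-def2-SVP (with p functions on hydrogen), both on the geometries optimised in a conductor-like polarizable continuum model of water, in electronic energy. Next, the barrier, counted from the reactant at its lowest located minimum, falls by 4.6 kcal/mol on the way from the gas phase into a conductor-like polarizable continuum model of acetonitrile, at B3LYP-D3(BJ)/ma-def2-SVP (with p functions on hydrogen), both on the geometries optimised in a conductor-like polarizable continuum model of water, in electronic energy. Finally, the barrier, counted from the reactant at its lowest located minimum, falls by 4.7 kcal/mol on the way from the gas phase into a conductor-like polarizable continuum model of water, at B3LYP-D3(BJ)/ma-def2-SVP (with p functions on hydrogen), both on the geometries optimised in a conductor-like polarizable continuum model of water, in electronic energy.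

Where does the step lead? It ends at the isocyanate and the bromide ion, and the sceptic still has to ask how the two ends compare.

The step shows a reaction energy of -42.8 kcal/mol at B3LYP-D3(BJ)/ma-def2-SVP (with p functions on hydrogen) in a conductor-like polarizable continuum model of water, in electronic energy, between the minima at the two ends of the path.

It also shows a reaction energy of -39.7 kcal/mol at ωB97M-V/def2-TZVP//B3LYP-D3(BJ)/ma-def2-SVP (with p functions on hydrogen) in a conductor-like polarizable continuum model of water, in electronic energy, between the minima at the two ends of the path.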